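`C[n:2]1[n:7][n:8][c:5](-c2cc(F)cc(F)c2)[n:6]1`

C5-N8 and N2-N7 have to break in `C[n:2]1[n:7][n:8][c:5](-c2cc(F)cc(F)c2)[n:6]1>>C[N-:2][N+:6]#[C:5]c1cc(F)cc(F)c1.[N:7]#[N:8]`, and the list of bonds to make between unbonded atoms stays empty. As drawn, from left to right, this step is a loss of dinitrogen from a 2-substituted tetrazole to a nitrile imine. The reactant, `C[n:2]1[n:7][n:8][c:5](-c2cc(F)cc(F)c2)[n:6]1`, is a five-membered ring of four nitrogens and one carbon. N2 carries the methyl group and is bonded to N7 and N6 in the ring. C5 carries the difluorophenyl group, with its two fluorines meta to the point of attachment, and is bonded to N8 and N6. N7 and N8 are the neighbouring ring nitrogens between N2 and C5. Cutting C5-N8 and N2-N7 opens the ring on both sides of that pair, and N7 and N8 come away as `[N:7]#[N:8]`, the dinitrogen molecule, where N7-N8 is drawn as a triple bond. The other product, `C[N-:2][N+:6]#[C:5]c1cc(F)cc(F)c1`, is an open chain attached to the difluorophenyl ring, the one ring in it. Its methyl group stands on N2, which bears a formal negative charge and is bonded to N6. N6 bears a formal positive charge and is triply bonded to C5, the carbon with the difluorophenyl group on it. Reaction energies are differences between the separate, relaxed molecules of the two sides; the energies are electronic, in the gas phase; both levels are run on one set of geometries, from B3LYP-D3(BJ)/def2-SVP. This step's reaction energy is 25.0 kcal/mol at B3LYP/def2-SVP and 28.8 kcal/mol at B3LYP-D3(BJ)/def2-SVP, a shift of +3.8 kcal/mol. Among the 274 steps counted for this class, the same change of level shifts the reaction energy by +3.6 kcal/mol in the median, by +2.9 kcal/mol to +4.3 kcal/mol in eight of ten; among those counted, this step lies inside that span. For a further step of this class, the estimate of the reaction energy at B3LYP-D3(BJ)/def2-SVP is the value at B3LYP/def2-SVP plus 3.6 kcal/mol, with a margin of 0.7 kcal/mol, that span's farthest reach from its median; such a margin covers the move from one level to the other and says nothing of the error left at the second. Applied to this step, the rule turns 25.0 kcal/mol into 28.6 kcal/mol (plus 3.6 kcal/mol), where B3LYP-D3(BJ)/def2-SVP gives 28.8 kcal/mol; the two values lie 0.2 kcal/mol apart, inside the margin.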